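`FC(F)(F)c1cccc([C:3]#[N+:9][CH2-:2])c1.CN(C)[C:8]#[N:5]`

On the left of the drawn step, a phenyl ring carrying a trifluoromethyl group at its meta position sits on C3, two hydrogens sit on C2, and a dimethylamino group sits on C8, while N5 carries no substituent: `FC(F)(F)c1cccc([C:3]#[N+:9][CH2-:2])c1.CN(C)[C:8]#[N:5]>>CN(C)[C:8]1=[N:5][CH2:2][N:9]=[C:3]1c1cccc(C(F)(F)F)c1`.

The step drawn here, read from left to right, is a 1,3-dipolar cycloaddition of a nitrile ylide to a cyano group.

The ylide, `[CH2-:2][N+:9]#[C:3]c1cccc(C(F)(F)F)c1`, has a three-atom reacting chain. C3 stands at one end, N9 stands in the centre with a formal positive charge, and C2 stands at the other end as a methylene carbon with a formal negative charge. C3 is triple-bonded to N9, and N9 is singly bonded to C2. The other molecule, `CN(C)[C:8]#[N:5]`, has no formal charges; its cyano carbon C8 is bonded to the amino nitrogen, and its cyano nitrogen N5 is a terminal atom. The product, `CN(C)[C:8]1=[N:5][CH2:2][N:9]=[C:3]1c1cccc(C(F)(F)F)c1`, is one neutral molecule holding a five-membered ring of three carbons and two nitrogens. Two bonds are new on the product side: C3-C8 forms between the carbon that bears the phenyl ring and the carbon that bears the dimethylamino group, and C2-N5 forms between the methylene carbon and the cyano nitrogen. No bond is drawn as lost outright. C8-N5, triple on the left, stands as a double bond on the right. The carbon-nitrogen triple bond of the ylide likewise appears as a double bond in the ring, and both formal charges are gone. C2 ends up as a methylene carbon flanked by N5 and N9.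

Both levels are run on one set of geometries, from B3LYP-D3(BJ)/def2-SVP; each reaction energy is taken between the separate, relaxed molecules of the two sides; electronic energies in the gas phase are used throughout. At B3LYP-D3(BJ)/def2-SVP this step's reaction energy is -68.9 kcal/mol; at ωB97M-V/def2-TZVP it is -72.5 kcal/mol; that is a shift of -3.6 kcal/mol. In this class, with 54 steps counted, the same change of level shifts the reaction energy by -3.0 kcal/mol in the median, by -3.8 kcal/mol to -2.5 kcal/mol in eight of ten; this step, one of those counted, lies inside that span. Given a further step of the class, take 3.0 kcal/mol off the value at B3LYP-D3(BJ)/def2-SVP, and the result estimates that step's reaction energy at ωB97M-V/def2-TZVP, give or take 0.8 kcal/mol, as far as that span reaches from the median; the margin tells how well the one level can stand in for the other in this class, not how accurate either is. This step by the rule: -68.9 kcal/mol less 3.0 kcal/mol comes to -71.9 kcal/mol, against -72.5 kcal/mol at ωB97M-V/def2-TZVP; the two values lie 0.6 kcal/mol apart, inside the margin; taken over unchanged, the value at B3LYP-D3(BJ)/def2-SVP would lie 3.6 kcal/mol from the one at ωB97M-V/def2-TZVP.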